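Let us put the reactant `[H]/N=[C:6](/C)[NH:3][CH:5]=O` on the board and take the forecaster's first thought on seeing it. The forecaster pictured a four-membered arrangement of C5, H5, C6 and N3 in which one molecule splits into two. The forecaster reasoned that a hydrogen handed over inside so small a ring should be poorly held by either carbon. It reasoned that the angle at H5 would be forced to bend, and that this should cost energy.

Before we go on, let us read the drawing ourselves. The labelled reaction is `[H]/N=[C:6](/C)[NH:3][CH:5]=O>>[H]/N=[CH:6]/C.O=[C:5]=[NH:3]`. In the reactant H5 sits on C5, which also carries the oxygen, and N3 joins C5 to C6. C6 bears the methyl group and the imino nitrogen. In the products C5-H5 breaks, C6-H5 forms and N3-C6 breaks. That leaves `[H]/N=C/C` on one side and `N=C=O` on the other.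

Back to the forecaster's argument. The forecaster thought that C6 could accept H5 with some hydride character. It reasoned that the oxygen on C5 and the lone pair freed on N3 would build a strongly bonded cumulated product. The forecaster judged that these polar features should bring the barrier down somewhat, and that breaking a partly conjugated bond at N3 would still cost energy. For the geometry, the forecaster expected H5 to sit roughly between the two carbons, with its old bond stretched. It expected the bond from N3 to C6 to be lengthened but still partly in place, since the cumulated fragment should be stabilised only once the hydrogen transfer has advanced. With both changes pictured as about equally incomplete, the forecaster concluded that the transition state would be central.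

Now we turn to the saddle point itself, geometry before energy. The calculation gives 1.57 Å for C6-H5 and 1.24 Å for C5-H5 and 2.20 Å for N3-C6 at the transition state. For the two bonds to the hydrogen, C6-H5 at the transition state, 1.57 Å, is longer than C5-H5, 1.24 Å. So H5 sits nearer C5 than the forecaster expected in placing it roughly between the two carbons.

To ask how much bonding remains we need a convention: bond orders are Wiberg bond orders in the IAO basis and charges are IAO charges, at B3LYP-D3(BJ)/def2-SVP on the data set's geometries. With that in hand, the calculation gives C5-H5 with a bond order of 0.59 at the transition state and C6-H5 with a bond order of 0.26. The bond to nitrogen appears as N3-C6 with a bond order of 0.23, and its neighbour inside the departing fragment as N3-C5 with a bond order of 1.54. On how much of its change each bond has made: N3-C6 has made 78% of its change in bond order, and C5-H5 has made 34% of its change in bond order. For the new bond, C6-H5 has made 28% of its change in bond order. The breaking of N3-C6 is thus further along than the hydrogen transfer, though the forecaster had pictured the two as about equally incomplete. Over the whole set, on average the three forming and breaking bonds stand at 47% of their change in bond order. The charges at the four ring atoms come out as 0.04 e on H5, 0.36 e on C5 and -0.59 e on N3, and then 0.30 e on C6.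

What does this cost? A word on bookkeeping: energies are given in electronic energy at B3LYP-D3/TZVP in the gas phase, unless something else is named, and a barrier is counted from the reactant as the data set optimised it on its own. The energies are the RGD1 data set's own, at B3LYP-D3/TZVP; the set assigned the saddle point to this reaction with a trained classifier and reports no path followed from it at a DFT level; bond orders and charges are ours, at B3LYP-D3(BJ)/def2-SVP on the data set's geometries. For the forward step the calculation gives a 74.9 kcal/mol barrier in electronic energy at B3LYP-D3/TZVP in the gas phase (above the reactant as the data set optimised it on its own). Between the two sides it gives a reaction energy of 16.0 kcal/mol in electronic energy at B3LYP-D3/TZVP in the gas phase (between the molecules of the two sides, each as the data set optimised it on its own). For the way back it gives a reverse barrier of 58.9 kcal/mol in electronic energy at B3LYP-D3/TZVP in the gas phase (above the separate products, each as the data set optimised it on its own).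

We can now go through the guesses one at a time. On the height: the blind forecast of 55.0 kcal/mol for the barrier in electronic energy at B3LYP-D3/TZVP in the gas phase (above the reactant as the data set optimised it on its own) came out 19.9 kcal/mol too low. On the old bond to hydrogen: the blind forecast of 1.38 Å for C5-H5 at the transition state came out 0.14 Å too long, which counts as a hit. On the bond to nitrogen: the forecast of 1.85 Å for N3-C6 came out 0.35 Å too short. On the look of the saddle point: the blind forecast that the transition state would be central holds: this is a central transition state.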